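The question is how high the barrier of `C/[CH:4]=[S+:2]/[O-:1].C[C:3]#[C:5]Br>>C[C@@H:4]1[S:2][O:1][C:3](C)=[C:5]1Br` stands and how far its bonds have come at the transition state.

The forecaster thought that the two ends of the sulfine should differ in how readily they bond to the alkyne. As drawn, from left to right, this step is a 1,3-dipolar cycloaddition of a sulfine (a thiocarbonyl oxide) to an alkyne. Partner A is `C/[CH:4]=[S+:2]/[O-:1]`, which bears O1, S2 and C4, and partner B is `C[C:3]#[C:5]Br`, which bears C3 and C5. C4 carries a methyl group and a hydrogen and is double-bonded to S2, which bears O1. C3 carries a methyl group, C5 carries bromine, and the two are joined by a triple bond. C4-C5 and O1-C3 form, so a five-membered ring closes through C4, S2, O1, C3 and C5. In the drawn product C4-S2 drops to a single bond, and C5-C3 is the double bond of the ring.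

The forecaster reasoned that C4 should carry the larger share of the nucleophilic character of the dipole, and that it should best support a partial bond to the alkyne. The forecaster judged that O1 would be more reluctant to bond to C3. The bromine on C5 was thought to polarize the triple bond so that C5 would be the natural partner for C4. The forecaster concluded that C4-C5 should be the shorter forming bond and O1-C3 notably longer at the transition state. The forecaster reasoned that a step forming new bonds with none breaking should release a great deal of energy, and that this should push the transition state toward the reactant side. It pictured both forming bonds as still long there, and it expected an early transition state. The forecaster reasoned that a moderately reactive dipole and a modestly activated dipolarophile should give a barrier between that of a barrierless addition and that of a poor dipole on an unactivated alkyne.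

Turning to the calculation, the path has a single stage. The separated partners have frontier orbitals to compare. Partner A brings the HOMO of partner A at -6.7 eV at B3LYP-D3(BJ)/def2-SVP and the LUMO of partner A at -2.0 eV at B3LYP-D3(BJ)/def2-SVP. Partner B brings the HOMO of partner B at -6.9 eV at B3LYP-D3(BJ)/def2-SVP and the LUMO of partner B at 0.3 eV at B3LYP-D3(BJ)/def2-SVP. The gap from the HOMO of partner A to the LUMO of partner B at B3LYP-D3(BJ)/def2-SVP, 7.0 eV, is larger than the gap from the HOMO of partner B to the LUMO of partner A at B3LYP-D3(BJ)/def2-SVP, 4.9 eV.

The energies of the climb need a convention: unless something else is named, an energy here is an enthalpy at ωB97M-V/def2-TZVP on geometries from B3LYP-D3(BJ)/def2-SVP in the gas phase, and a barrier is counted from the separated molecules. The electronic climb comes out as a 9.7 kcal/mol barrier in electronic energy above the separated molecules at B3LYP-D3(BJ)/def2-SVP in the gas phase. That climb can be split into what each partner pays and what the pair recovers. The 9.7 kcal/mol of electronic energy to distort partner A, the 13.5 kcal/mol of electronic energy to distort partner B and the electronic interaction energy of -13.5 kcal/mol between them add up to the barrier of 9.7 kcal/mol in electronic energy above the separated molecules at B3LYP-D3(BJ)/def2-SVP in the gas phase. The electronic distortion energy of partner B at B3LYP-D3(BJ)/def2-SVP in the gas phase, 13.5 kcal/mol, is larger than that of partner A, 9.7 kcal/mol. Counted in enthalpy, the step faces a 20.3 kcal/mol barrier in enthalpy above the separated molecules at ωB97M-V/def2-TZVP//B3LYP-D3(BJ)/def2-SVP in the gas phase. The blind forecast of 19.0 kcal/mol for the barrier in enthalpy above the separated molecules at ωB97M-V/def2-TZVP//B3LYP-D3(BJ)/def2-SVP in the gas phase was 1.3 kcal/mol too low, which counts as a hit.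

The geometry of the saddle point answers the questions on the forming bonds. For the carbon-carbon contact, the optimised structure has C4-C5 at 2.29 Å at the transition state. The forecast of 2.25 Å for C4-C5 was 0.04 Å too short, which counts as a hit. On the oxygen side, the calculation places O1-C3 at 2.19 Å. The forecast of 2.55 Å for O1-C3 was 0.36 Å too long. The guess that C4-C5 would be the shorter forming bond does not hold. The finished ring has C4-C5 at 1.51 Å at the product end of the path and O1-C3 at 1.36 Å.

How far have the bonds come in electronic terms? Here bond orders are Wiberg bond orders in the IAO basis and charges are IAO charges, at B3LYP-D3(BJ)/def2-SVP. The bond order of C4-C5 at the transition state, 0.31, and that of O1-C3, 0.27, are about the same. Alongside these stand a C4-S2 bond order of 1.37 at the transition state, a C5-C3 bond order of 2.42 and an S2-O1 bond order of 1.16. Measured against the whole path, C4-C5 has made 31% of its change in bond order, and O1-C3 has made 25% of its change in bond order. The two forming bonds have made 28% of their change in bond order on average, and the structure has a synchronicity of 0.90 at the transition state. The blind forecast that the transition state would be early holds: the saddle point is early.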